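Take the reaction `[N-:2]=[N+:9]=[O:1].O=C(OCc1ccccc1)[CH:5]=[CH2:8]>>O=C(OCc1ccccc1)[C@H:5]1[N:2]=[N:9][O:1][CH2:8]1` and name what has to be made: the bonds O1-C8 and N2-C5. As drawn, from left to right, this step is a 1,3-dipolar cycloaddition of nitrous oxide to an alkene.

What are the two molecules? The first is nitrous oxide, a chain of three atoms: N2 at one end with a formal negative charge, N9 in the middle with a formal positive charge, O1 at the other end, and both links drawn as double bonds. The second is the benzyl ester of acrylic acid, and its reacting part is the double bond C8-C5. C8 is the methylene end, with two hydrogens. C5 carries one hydrogen and the ester group, whose carbonyl carbon is bonded directly to it.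

Which atom goes to which carbon? As drawn, the oxygen end O1 bonds to the methylene carbon C8, and the nitrogen end N2 bonds to C5, the carbon with the ester group. Does anything have to break? No bond is lost outright: O1-N9 drops to a single bond, and C8-C5 drops to a single bond. What is new in the product? The two new bonds close a ring, C5 now bears N2 and is drawn as a stereocentre, C8 now bears O1, and the formal charges are gone.

At the saddle point the reacting atoms form a ring of five atoms, and the shape is s-cis: the oxygen of the carbonyl group on C5 lies on the same side of its bond to C5 as the double bond C8-C5.

On geometries from B3LYP-D3(BJ)/def2-SVP throughout: electronic energies in the gas phase, with barriers from the separated molecules. This step's barrier is 28.4 kcal/mol at B3LYP/def2-SVP and 23.1 kcal/mol at B3LYP-D3(BJ)/def2-SVP: it moves by -5.3 kcal/mol. In its class 284 steps are computed alike, median move -5.6 kcal/mol; between -6.5 kcal/mol and -4.7 kcal/mol fall eight of ten moves: this step lies inside that span. An estimate for a next step of the class computed alike: its barrier at B3LYP/def2-SVP and the class's median on top, 0.9 kcal/mol either way, for the barrier at B3LYP-D3(BJ)/def2-SVP; eight of ten or more of the counted steps bear that out. With nothing added this step's barriers at B3LYP/def2-SVP and at B3LYP-D3(BJ)/def2-SVP lie 5.3 kcal/mol apart; once the median is added the distance is 0.3 kcal/mol (the sum: 22.8 kcal/mol): within the allowance. This step is itself among the 284 steps counted.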